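The bond to be made in the reaction `C[C:4](C)=[C:3](O)/[N:2]=[CH:9]/C>>C[C:4]1(C)[C:3](O)=[N:2][CH:9]1C` is C4-C9. The class of this step gathers steps that start from one molecule, drawn from a public data set and recomputed alike, in each of which, as here, a carbon-carbon bond forms, a carbon-nitrogen single bond becomes a double bond, a carbon-carbon double bond becomes a single bond and a carbon-nitrogen double bond becomes a single bond. For the class it counts which bonds change and which of them share an atom, nothing else in the molecule; no member has more than 10 non-hydrogen atoms.

The reactant is one open chain with no ring in it. Its four reacting atoms run C4, C3, N2, C9 in a line, with a double bond at each end of that line and a single bond, C3-N2, between them. C4 stands at one end and bears two methyl groups. C3 bears a hydroxyl group. N2 bears no hydrogen and has only its two neighbours in the line. C9, at the other end, bears one hydrogen and one methyl group.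

The step joins the two ends of the line: C4-C9 forms. C3-C4 drops to a single bond, C3-N2 rises to a double bond, and C9-N2 drops to a single bond.

The product is a ring of four atoms. C4 now has four carbon neighbours: its two methyl groups, C3 and C9. C9 now bears its hydrogen, its methyl group, N2 and C4. The hydroxyl group on C3 now stands on a ring carbon doubly bonded to nitrogen.

Gas phase, electronic energies, barriers from the minimum at the reactant end of the path; the geometries come from B3LYP-D3(BJ)/def2-SVP. This step's barrier reads 35.6 kcal/mol at M06-2X/def2-TZVP and 34.2 kcal/mol at ωB97M-V/def2-TZVP, a move by -1.4 kcal/mol. The 289 steps of its class computed alike show -2.1 kcal/mol in the median for that change, eight of ten between -2.8 kcal/mol and -1.5 kcal/mol: this step lies over the upper end of that span. The barrier at ωB97M-V/def2-TZVP of a next step computed alike is estimated by its barrier at M06-2X/def2-TZVP with the class's median added, give or take 0.7 kcal/mol: the sum lay that near in eight of ten or more of the steps counted. With nothing added this step's barriers at M06-2X/def2-TZVP and at ωB97M-V/def2-TZVP lie 1.4 kcal/mol apart; with the median added the sum reads 33.5 kcal/mol and misses by 0.7 kcal/mol: within the allowance; that allowance is the span's longer side from the median: a step can lie beyond the end nearer the median and within the allowance. This step is one of the 289 steps counted.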